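How does this bridged lactone give up carbon dioxide, and how high is the climb on the way?

Let us begin with the drawing: `COC(=O)[C@]1(OC(C)=O)C[C@@H:3]2[CH:5]=[CH:2][C@H:6]1[C:9](=O)[O:1]2>>O=[C:9]=[O:1].COC(=O)[C@]1(OC(C)=O)C[CH:3]=[CH:5][CH:2]=[CH:6]1`. On the left, C3 carries the ring oxygen O1 and stands next to the alkene carbon C5. C6 carries the lactone carbon C9 and stands next to the alkene carbon C2. The other neighbour of C6 is a quaternary ring carbon that bears the methyl ester and the acetoxy group. The carbon ring as drawn has six members, and the lactone spans it as a bridge. Reading from left to right, C6-C9 and C3-O1 break. C2-C5 drops to a single bond, C6-C2 rises to a double bond, C5-C3 rises to a double bond, and O1-C9 rises to a double bond.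

As drawn, from left to right, this step is a retro-Diels-Alder loss of carbon dioxide from the bicyclic adduct of a 2-pyrone and an alkene.

From the structures one would expect both bonds to go in one passage over a single saddle, with no intermediate. The forecaster reasoned that the conjugation gained in the new diene would pull the barrier down. The forecaster thought that the very stable carbon dioxide would pull the step forward, so the transition state should sit roughly midway. For the sequence, C3-O1 was expected to lengthen ahead of C6-C9. The forecaster argued that this carbon-oxygen bond would be the weaker of the two and that its loss would leave allylic stabilisation at C3. C6-C9 should lag because the ester and acetoxy groups on the quaternary carbon would not help stabilise developing radical or cationic character at C6.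

Now for the calculation: what follows is electronic energy at B3LYP-D3(BJ)/def2-SVP in the gas phase wherever nothing else is named, with each barrier counted from the minimum at the reactant end of the path. The bond orders are of Wiberg's kind, in the IAO basis.

Look at C6-C9 and C3-O1 on the computed path: at 2% of the stretch of the path in which the bonds change the electronic energy at B3LYP-D3(BJ)/def2-SVP in the gas phase is 6.7 kcal/mol above the minimum at the reactant end of the path, with C6-C9 at 1.54 Å (bond order 0.91), C3-O1 at 1.62 Å (0.81).

How high is the top of the climb? The calculation gives a barrier in electronic energy above the minimum at the reactant end of the path at B3LYP-D3(BJ)/def2-SVP in the gas phase that comes to 30.3 kcal/mol. Beside it stands a barrier in electronic energy above the minimum at the reactant end of the path at ωB97M-V/def2-TZVP//B3LYP-D3(BJ)/def2-SVP in the gas phase that comes to 37.1 kcal/mol. The blind forecast of 29.0 kcal/mol for the barrier in electronic energy above the minimum at the reactant end of the path at B3LYP-D3(BJ)/def2-SVP in the gas phase lies 1.3 kcal/mol under the calculated value and counts as a hit.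

Where does the transition state lie? The transition state comes at 51% of the stretch of the path in which the bonds change. The blind forecast that the transition state would be central holds: judged by how far the bond changes have come, the transition state is central.

What do C6-C9 and C3-O1 look like at that point? At 51% of the stretch of the path in which the bonds change the electronic energy at B3LYP-D3(BJ)/def2-SVP in the gas phase is 30.3 kcal/mol above the minimum at the reactant end of the path, with C6-C9 at 1.80 Å (bond order 0.58), C3-O1 at 2.18 Å (0.28). C3-O1 is further along than C6-C9 at the transition state.

Do these two bonds change together or one after the other? C3-O1 is half changed at 39% of the stretch of the path in which the bonds change, while C6-C9 is half changed at 59% of that stretch. Turning to the sequence, the blind forecast that C3-O1 would change before C6-C9 along the path holds: along the path C3-O1 changes before C6-C9. As for the shape of the path, the forecast that the path would run in one stage holds: the path has a single stage.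

Look again at C6-C9 and C3-O1: at 96% of the stretch of the path in which the bonds change the electronic energy at B3LYP-D3(BJ)/def2-SVP in the gas phase is 11.2 kcal/mol above the minimum at the reactant end of the path, with C6-C9 at 2.33 Å (bond order 0.09), C3-O1 at 2.48 Å (0.02).

The point at 96% of that stretch is not the path's end: its energy stands 19.7 kcal/mol above the minimum at the product end of the path. The computed step has a reaction energy in electronic energy between the minima at the two ends of the path at B3LYP-D3(BJ)/def2-SVP in the gas phase that comes to -8.5 kcal/mol.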